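`C=C[N:4]=[N+:7]=[N-:6].N#CC[C:3]1=[CH:1]CCCC1`

Two bonds have to be made here, N4-C1 and N6-C3, and we write the whole step on the board: `C=C[N:4]=[N+:7]=[N-:6].N#CC[C:3]1=[CH:1]CCCC1>>C=C[N:4]1[N:7]=[N:6][C@:3]2(CC#N)CCCC[C@H:1]12`. Reading the drawing, C1-C3 drops to a single bond and N4-N7 drops to a single bond, while N4, N7, N6, C3 and C1 end up in a new ring of five atoms. As drawn, from left to right, this step is a 1,3-dipolar cycloaddition of an azide to an alkene.

Now we ask what we mean when we say "the barrier" of this step. How high is the saddle point? In which kind of energy do we quote it? And from which starting point do we count? We fix a convention before anything else: the level is ωB97M-V/def2-TZVP//B3LYP-D3(BJ)/def2-SVP in the gas phase, the energies are given in electronic energy and a barrier is counted from the separated molecules, unless something else is named. On that convention the calculation gives a 22.0 kcal/mol barrier in electronic energy above the separated molecules at ωB97M-V/def2-TZVP//B3LYP-D3(BJ)/def2-SVP in the gas phase.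

Let us walk through the kinds of energy in turn, keeping the same saddle point in view. With the zero-point term in, we have a 22.9 kcal/mol barrier in electronic energy with zero-point energy above the separated molecules at ωB97M-V/def2-TZVP//B3LYP-D3(BJ)/def2-SVP in the gas phase. Enthalpy comes next, and we write down a 22.5 kcal/mol barrier in enthalpy above the separated molecules at ωB97M-V/def2-TZVP//B3LYP-D3(BJ)/def2-SVP in the gas phase. The free energy of activation is the difference in Gibbs free energy between the transition state and its starting point, the quantity that enters the rate constant in transition-state theory. The harmonic treatment gives us a 35.4 kcal/mol barrier in free energy (harmonic, 1 atm) above the separated molecules at ωB97M-V/def2-TZVP//B3LYP-D3(BJ)/def2-SVP in the gas phase. Handling the low modes after Grimme, we arrive at a 36.4 kcal/mol barrier in free energy (low modes after Grimme, 1 atm) above the separated molecules at ωB97M-V/def2-TZVP//B3LYP-D3(BJ)/def2-SVP in the gas phase. Moving the standard state brings us to a 34.5 kcal/mol barrier in free energy (low modes after Grimme, 1 M) above the separated molecules at ωB97M-V/def2-TZVP//B3LYP-D3(BJ)/def2-SVP in the gas phase. The harmonic counterpart at that same standard state is a 33.5 kcal/mol barrier in free energy (harmonic, 1 M) above the separated molecules at ωB97M-V/def2-TZVP//B3LYP-D3(BJ)/def2-SVP in the gas phase.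

Up to now every count begins at the separated molecules. The two partners also form a complex, and we can count from that minimum as well. Counted that way, we have a 28.0 kcal/mol barrier in electronic energy above the complex of the two partners at ωB97M-V/def2-TZVP//B3LYP-D3(BJ)/def2-SVP in the gas phase. With the low modes after Grimme, the same zero gives a 29.6 kcal/mol barrier in free energy (low modes after Grimme, 1 atm) above the complex of the two partners at ωB97M-V/def2-TZVP//B3LYP-D3(BJ)/def2-SVP in the gas phase. How far apart do the two zeros lie? Counted from the complex of the two partners the barrier in electronic energy at B3LYP-D3(BJ)/def2-SVP in the gas phase is 8.2 kcal/mol higher than counted from the separated molecules. One caution: in a basis of this size each partner borrows the other's basis functions once the two are close, which lowers the complex and the transition state by a few kcal/mol against the separated molecules (basis-set superposition).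

Where does the step lead? The step shows a -17.4 kcal/mol reaction energy in electronic energy between the minima at the two ends of the path at B3LYP-D3(BJ)/def2-SVP in the gas phase. The calculation finds a -22.6 kcal/mol reaction energy in electronic energy between the minima at the two ends of the path at ωB97M-V/def2-TZVP//B3LYP-D3(BJ)/def2-SVP in the gas phase.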